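`Cl[C:7]#[N+:5][O-:1].C[C:6](C)=[N:8]C(F)(F)F>>C[C:6]1(C)[O:1][N:5]=[C:7](Cl)[N:8]1C(F)(F)F`

`[CH:7]#[N+:5][O-:1].C[C:6](C)=[N:8]C(F)(F)F>>C[C:6]1(C)[O:1][N:5]=[CH:7][N:8]1C(F)(F)F`

As drawn, from left to right, either reaction is a 1,3-dipolar cycloaddition of a nitrile oxide to an imine.

Both the chloro member and the hydrogen member start from the same imine. Its C6 carries two methyl groups and is double-bonded to N8, and N8 carries a trifluoromethyl group. The partner in each case is a nitrile oxide, a chain of O1, N5 and C7 with a formal positive charge on N5, a formal negative charge on O1 and a triple bond between N5 and C7. Two bonds form in each reaction: C7-N8 and O1-C6. No bond breaks as drawn. N8-C6 drops to a single bond, and C7-N5 is drawn triple on the left and double on the right. The one group that differs sits on C7: a chlorine atom in the chloro member, a hydrogen atom in the hydrogen member. C7 is a reacting atom, one end of the new bond to N8. Each product is a five-membered ring running C6, O1, N5, C7, N8 and back to C6. The two methyl groups stay on C6, the trifluoromethyl group stays on N8, and C7-N5 is the double bond of the ring. The product of the chloro member has chlorine on C7, and that of the hydrogen member has hydrogen there.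

One set of geometries, from B3LYP-D3(BJ)/def2-SVP, serves both levels; no lower barrier is named where the two lie within 1.0 kcal/mol; electronic energy and the gas phase apply to every barrier here; a barrier means, for both members, the height above the separated molecules.

At B3LYP-D3(BJ)/def2-SVP one finds a barrier of 3.3 kcal/mol for the chloro member and of 8.8 kcal/mol for the hydrogen member; between the two lies a gap of 5.5 kcal/mol, the chloro member being the lower.

At ωB97M-V/def2-TZVP the barrier is 7.6 kcal/mol for the chloro member and 12.8 kcal/mol for the hydrogen member; the chloro member's is the lower by 5.2 kcal/mol.

The change from B3LYP-D3(BJ)/def2-SVP to ωB97M-V/def2-TZVP moves the chloro member's barrier by +4.3 kcal/mol and the hydrogen member's by +4.0 kcal/mol; the hydrogen member's barrier less the chloro member's makes a gap of +5.5 kcal/mol before the change and of +5.2 kcal/mol after, a move of 0.3 kcal/mol.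

Taking the counted pairs of the class together, 70 pairs of 61 reactions, barriers move by 4.0 kcal/mol in the median, gaps by 0.6 kcal/mol, each taken without its sign; in eight of ten pairs the gap moves by 1.0 kcal/mol at most; of the 59 pairs whose gap is called at B3LYP-D3(BJ)/def2-SVP, the order at ωB97M-V/def2-TZVP is the same in 45, the reverse in 1 and too close to call in 13; this pair is among those counted.

If a further pair of this class is in question, what the gap is at B3LYP-D3(BJ)/def2-SVP serves as the estimate at ωB97M-V/def2-TZVP, and eight of ten stay within 1.0 kcal/mol of that; the barriers themselves move at least twice as far: 4.0 kcal/mol in the median against 0.6 kcal/mol; none of these numbers says how accurate either level is.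

This pair's own move of the gap, 0.3 kcal/mol, lies within the 1.0 kcal/mol that covers eight cases of ten; the order of the two holds, with the chloro member the lower at B3LYP-D3(BJ)/def2-SVP as at ωB97M-V/def2-TZVP.

How often such an estimate holds was counted on some computed cases of the class; for further cases it may hold less often.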